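What is the barrier of this step, and how does its number depend on the kind of energy, the level of theory and the medium?

In the step `C/[CH:5]=[CH:2]/[CH:9]=[CH2:3].CC[C:7]#[C:6]C(=O)OC>>CC[C:7]1=[C:6](C(=O)OC)[CH2:3][CH:9]=[CH:2][C@H:5]1C`, the diene carries a methyl group on C5 and leaves C3 as an unsubstituted methylene end, while the alkyne carries an ethyl group on C7 and a methyl ester group on C6. Two bonds form, C3-C6 and C5-C7, and they close a ring of six atoms. C9-C2 rises to a double bond, and C3-C9 and C2-C5 each drop to a single bond. C6-C7 is drawn triple on the left and double on the right.

The step drawn here, read from left to right, is a Diels-Alder reaction with an alkyne as the dienophile. Turning an acyl group about its bond to the alkyne carbon can give more than one saddle point, and only one of them is given here, so its barrier is not shown to be the lowest; in a check of twelve reactions of ester and ketone alkynes (b3lyp-d3bj with def2-svp, three starts each, one group turned) two or three were found, the next about as high as the lowest on ten.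

The forecaster reasoned that the ester group would lower the empty orbital of the alkyne and that the methyl group would raise the filled orbital of the diene. The forecaster thought the ethyl group on C7 would add hindrance at the forming C5-C7 bond. It reasoned that the cost of bringing the diene into the required conformation would be part of a barrier counted from the separated molecules. For the reaction energy, the forecaster expected the step to release energy because two sigma bonds would replace a pi bond of the alkyne and a pi bond of the diene. It assumed that electronic energy without zero-point or thermal corrections would give a more negative value still.

Turning to numbers, what follows is electronic energy at ωB97M-V/def2-TZVP on geometries from B3LYP-D3(BJ)/def2-SVP in the gas phase, with each barrier counted from the separated molecules, wherever nothing else is named. For the saddle point, the calculation arrives at a barrier that comes to 22.0 kcal/mol above the separated molecules, in electronic energy at ωB97M-V/def2-TZVP//B3LYP-D3(BJ)/def2-SVP in the gas phase. On this height, the blind forecast of 23.0 kcal/mol for the barrier in electronic energy above the separated molecules at ωB97M-V/def2-TZVP//B3LYP-D3(BJ)/def2-SVP in the gas phase was 1.0 kcal/mol too high, which counts as a hit.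

The kinds of energy come next. With the zero-point term included, the saddle point stands at a barrier that comes to 23.2 kcal/mol above the separated molecules, in electronic energy with zero-point energy at ωB97M-V/def2-TZVP//B3LYP-D3(BJ)/def2-SVP in the gas phase. At B3LYP-D3(BJ)/def2-SVP in the gas phase, electronic energy with zero-point energy in place of electronic energy raises the barrier, counted from the separated molecules, by 1.2 kcal/mol.

The enthalpy of activation is the enthalpy difference between the saddle point and the starting molecules, with zero-point and thermal energy counted in.

Here that quantity is a barrier that comes to 22.6 kcal/mol above the separated molecules, in enthalpy at ωB97M-V/def2-TZVP//B3LYP-D3(BJ)/def2-SVP in the gas phase. At B3LYP-D3(BJ)/def2-SVP in the gas phase, enthalpy in place of electronic energy moves the barrier, counted from the separated molecules, by 0.6 kcal/mol: the two values count as about the same.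

Free energy brings a barrier that comes to 36.6 kcal/mol above the separated molecules, in free energy (harmonic, 1 atm) at ωB97M-V/def2-TZVP//B3LYP-D3(BJ)/def2-SVP in the gas phase. At B3LYP-D3(BJ)/def2-SVP in the gas phase, free energy (harmonic, 1 atm) in place of electronic energy raises the barrier, counted from the separated molecules, by 14.6 kcal/mol. The treatment of the low modes gives a barrier that comes to 37.1 kcal/mol above the separated molecules, in free energy (low modes after Grimme, 1 atm) at ωB97M-V/def2-TZVP//B3LYP-D3(BJ)/def2-SVP in the gas phase. With the other standard state, the harmonic treatment reaches a barrier that comes to 34.7 kcal/mol above the separated molecules, in free energy (harmonic, 1 M) at ωB97M-V/def2-TZVP//B3LYP-D3(BJ)/def2-SVP in the gas phase. The low-mode treatment at that standard state reaches a barrier that comes to 35.2 kcal/mol above the separated molecules, in free energy (low modes after Grimme, 1 M) at ωB97M-V/def2-TZVP//B3LYP-D3(BJ)/def2-SVP in the gas phase.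

The same geometries can then be taken to other levels of theory. Side by side, the barrier in electronic energy above the separated molecules in the gas phase, always with the saddle point and the minima on both sides as optimised at B3LYP-D3(BJ)/def2-SVP, comes to 16.2 kcal/mol at B3LYP-D3(BJ)/def2-SVP, 19.7 kcal/mol at B3LYP-D3(BJ)/def2-TZVP, 20.4 kcal/mol at M06-2X/6-311+G(d,p) and 22.0 kcal/mol at ωB97M-V/def2-TZVP. Against the geometry's own level, the first change is this one: going from B3LYP-D3(BJ)/def2-SVP to B3LYP-D3(BJ)/def2-TZVP//B3LYP-D3(BJ)/def2-SVP, in electronic energy in the gas phase, raises the barrier, counted from the separated molecules, by 3.5 kcal/mol. The second runs in parallel: going from B3LYP-D3(BJ)/def2-SVP to M06-2X/6-311+G(d,p)//B3LYP-D3(BJ)/def2-SVP, in electronic energy in the gas phase, raises the barrier, counted from the separated molecules, by 4.2 kcal/mol.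

Two continuum models of each of two solvents come last. For the first solvent, at B3LYP-D3(BJ)/def2-SVP, in electronic energy, a conductor-like polarizable continuum model of acetonitrile in place of the gas phase raises the barrier, counted from the separated molecules, by 1.4 kcal/mol. The second model of that solvent behaves this way: at B3LYP-D3(BJ)/def2-SVP, in electronic energy, the SMD (solvation model based on density) continuum model of acetonitrile in place of the gas phase raises the barrier, counted from the separated molecules, by 1.9 kcal/mol. For the other solvent, at B3LYP-D3(BJ)/def2-SVP, in electronic energy, a conductor-like polarizable continuum model of toluene in place of the gas phase moves the barrier, counted from the separated molecules, by 0.8 kcal/mol: the two values count as about the same. Its second model completes the set: at B3LYP-D3(BJ)/def2-SVP, in electronic energy, the SMD (solvation model based on density) continuum model of toluene in place of the gas phase raises the barrier, counted from the separated molecules, by 1.8 kcal/mol.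

The step leads to `CCC1=C(C(=O)OC)CC=C[C@H]1C`, a six-membered ring. The step has a -58.5 kcal/mol reaction energy between the minima at the two ends of the path, in electronic energy at ωB97M-V/def2-TZVP//B3LYP-D3(BJ)/def2-SVP in the gas phase. It shows a -57.8 kcal/mol reaction energy between the minima at the two ends of the path, in electronic energy at B3LYP-D3(BJ)/def2-SVP in the gas phase. It also has a -62.5 kcal/mol reaction energy between the separate, relaxed molecules of the two sides, in electronic energy at ωB97M-V/def2-TZVP//B3LYP-D3(BJ)/def2-SVP in the gas phase. The blind forecast of -47.0 kcal/mol for the reaction energy in electronic energy between the separate, relaxed molecules of the two sides at ωB97M-V/def2-TZVP//B3LYP-D3(BJ)/def2-SVP in the gas phase was 15.5 kcal/mol too high.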